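Let us put the step on the board and take our time with it: `c1ccc([C:3]([CH:9]=[C:4]=[O:5])=[O:7])cc1.Cl[C:6]#[CH:10]>>Cl[c:6]1[o:7][c:3](-c2ccccc2)[cH:9][c:4](=[O:5])[cH:10]1`.

The forecaster judged the ketene carbon C4 strongly electrophilic at first sight. It reasoned that the cumulated carbonyl and the conjugated benzoyl group would both make that carbon hungry for electrons.

The step drawn here, read from left to right, is a [4+2] cycloaddition of an alpha-oxoketene with an alkyne to a 4H-pyran-4-one.

Partner A is `[O:5]=[C:4]=[CH:9][C:3](=[O:7])c1ccccc1`, which bears C3, C4, O5, O7 and C9, and partner B is `[CH:10]#[C:6]Cl`, which bears C6 and C10.

Let us read the drawing before we go on with that line of thought. O7 is the carbonyl oxygen on C3, and C3 also bears the phenyl ring. C9 links C3 to C4, and O5 stays on C4. Chlorine sits on C6, and hydrogen sits on C10. Two bonds form, O7-C6 and C4-C10. In partner A, C3-C9 rises to a double bond, O7-C3 drops to a single bond and C9-C4 drops to a single bond; in partner B, C6-C10 drops from a triple to a double bond. The product as drawn holds a six-membered ring.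

Back to the forecaster and the alkyne. The forecaster reasoned that the chlorine lone pairs would push electron density toward C10. It concluded that C10 would be the nucleophilic end and that C6 would be suited to accept O7. The forecaster expected a lopsided saddle point from this polarity. C4-C10 would be the short contact at the transition state, and O7-C6 would stay much longer. The forecaster argued that a stable ring would make the step exothermic and would shift the transition state toward the reactants. It judged the saddle point early on those two counts. For the height of the barrier, the forecaster judged this small alkyne sluggish and weakly activated. It thought the alpha-oxoketene very reactive, and it expected the two to pull against each other.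

We turn now from the drawing to the calculation, one question at a time. The level is ωB97M-V/def2-TZVP//B3LYP-D3(BJ)/def2-SVP in the gas phase and the energies are given in free energy (low modes after Grimme, 1 M), unless something else is named; a barrier is counted from the complex of the two partners. We begin with the nature of the path: the saddle point carries a single imaginary frequency of 430i cm-1, and the path runs in one stage.

Take the carbon-carbon contact. The optimised structure has C4-C10 measuring 2.06 Å at the transition state. The forecast of 2.10 Å for C4-C10 was 0.04 Å too long, which counts as a hit.

At the oxygen end of the new ring we read O7-C6 measuring 2.27 Å. The forecast of 2.70 Å for O7-C6 was 0.43 Å too long. The path ends with O7-C6 measuring 1.34 Å at the product end of the path and C4-C10 measuring 1.47 Å.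

How far have the bonds come at the saddle point? The charges are IAO charges and the bond orders are of Wiberg's kind, in the IAO basis, at B3LYP-D3(BJ)/def2-SVP. The two new bonds stand as C4-C10 with a bond order of 0.34 at the transition state and O7-C6 with a bond order of 0.14. Inside partner A we find C3-C9 with a bond order of 1.20, O7-C3 with a bond order of 1.60 and C9-C4 with a bond order of 1.45. As progress, C4-C10 has made 32% of its change in bond order, and O7-C6 has made 13% of its change in bond order. On average the two forming bonds stand at 22% of their change in bond order. The blind forecast that the transition state would be early holds: the saddle point is early.

Let us write the electrons on the board next. Charge is on the move between the two molecules: partner B has given up 0.15 e of charge at the transition state, and partner A has taken up 0.15 e of charge at the transition state. For the frontier orbitals, the gap from the HOMO of partner A to the LUMO of partner B at B3LYP-D3(BJ)/def2-SVP, 8.1 eV, is larger than the gap from the HOMO of partner B to the LUMO of partner A at B3LYP-D3(BJ)/def2-SVP, 5.7 eV.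

What do the two molecules pay to reach this geometry? The electronic distortion energy of partner A at B3LYP-D3(BJ)/def2-SVP in the gas phase, 15.9 kcal/mol, is larger than that of partner B, 10.2 kcal/mol.

We still owe the two energies of the whole step. Between its ends stands a reaction energy of -51.8 kcal/mol in free energy (low modes after Grimme, 1 M) between the minima at the two ends of the path at ωB97M-V/def2-TZVP//B3LYP-D3(BJ)/def2-SVP in the gas phase.

That leaves the climb from the complex, the number we have been walking toward all along. On the geometries optimised at B3LYP-D3(BJ)/def2-SVP, the saddle point's and those of the minima on both sides, the barrier in free energy (low modes after Grimme, 1 M) above the complex of the two partners in the gas phase comes to 21.0 kcal/mol at B3LYP-D3(BJ)/def2-SVP, 28.4 kcal/mol at M06-2X/def2-TZVP, 27.7 kcal/mol at ωB97X-D/6-311+G(d,p), 28.1 kcal/mol at ωB97X-D/def2-TZVP and 27.7 kcal/mol at ωB97M-V/def2-TZVP. The blind forecast of 24.0 kcal/mol for the barrier in free energy (low modes after Grimme, 1 M) above the complex of the two partners at ωB97M-V/def2-TZVP//B3LYP-D3(BJ)/def2-SVP in the gas phase was 3.7 kcal/mol too low.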